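Can you walk me through the step `CCO[C:5]#[CH:4].C[S:2][OH:1]>>CCO[C:5](=[CH2:4])[S@@:2](C)=[O:1]`, and tell me what barrier goes with it and what to allow for on a next step of its kind?

Start with the groups at the reacting atoms, as drawn. In the alkyne, C5 bears the ethoxy group through its oxygen, and C4 is the terminal carbon with one hydrogen. In the sulfenic acid, S2 bears a methyl group and O1, and O1 bears H1. The step drawn here, read from left to right, is a syn addition of a sulfenic acid to an alkyne over five centres, giving the vinyl sulfoxide. Two bonds form, C4-H1 and C5-S2, and O1-H1 breaks, all in the same step. C4-C5 drops from a triple to a double bond. In the product, C4 is a methylene end, and O1, now without its hydrogen, is drawn with a double bond to S2.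

Electronic energies in the gas phase, barriers from the separated molecules; both levels on geometries from B3LYP-D3(BJ)/def2-SVP. This step's barrier is 9.2 kcal/mol at B3LYP/def2-SVP and 3.7 kcal/mol at B3LYP-D3(BJ)/def2-SVP: it moves by -5.5 kcal/mol. Over 338 steps of the class, computed alike, that change has a median of -6.4 kcal/mol; its middle eight tenths run from -9.1 kcal/mol to -5.1 kcal/mol: this step lies inside that span. What carries over to a next step computed alike is the barrier at B3LYP/def2-SVP plus the class's median, with an allowance of 2.7 kcal/mol, as an estimate of the barrier at B3LYP-D3(BJ)/def2-SVP: no fewer than eight of ten counted steps lay within the allowance. Left as it stands, this step's 9.2 kcal/mol at B3LYP/def2-SVP lies 5.5 kcal/mol from its barrier at B3LYP-D3(BJ)/def2-SVP; the class's median added gives a sum of 2.8 kcal/mol, 0.9 kcal/mol away: within the allowance. This step belongs to the 338 steps counted.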